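`CCOC(=O)[C:3]1=[C:2](C)[CH2:6][C:5](=[O:1])[CH2:9]1>>CCOC(=O)[C:3]([C:2](C)=[CH2:6])=[CH2:9].[C-:5]#[O+:1]`

`CC(=O)N(C)[C:3]1=[C:2](C)[CH2:6][C:5](=[O:1])[CH2:9]1>>CC(=O)N(C)[C:3]([C:2](C)=[CH2:6])=[CH2:9].[C-:5]#[O+:1]`

Taken from left to right as drawn, the one reaction is a cheletropic loss of carbon monoxide from a cyclic ketone to a diene and so is the other.

The ethoxycarbonyl member and the acetyl(methyl)amino member share one frame on the left-hand side: a single molecule with a five-membered carbon ring made of C2, C3, C5, C6 and C9. C5 is the ketone carbon, double-bonded to O1 and flanked by the methylene carbons C6 and C9; C2 and C3 are joined by the ring double bond, and C2 carries a methyl group. The right-hand side of each reaction holds two molecules: an open-chain diene, and carbon monoxide made of C5 and O1. The bonds C6-C5 and C9-C5 break, so the ring is gone. C6-C2 rises to a double bond and C3-C9 rises to a double bond, with C6 and C9 as the methylene ends of the diene. C2-C3 drops to a single bond, and C5-O1 rises to a triple bond. The one group that is changed sits on C3, an atom whose bonds change: the ethoxycarbonyl group, bonded through its carbonyl carbon, in the ethoxycarbonyl member; the acetyl(methyl)amino group, bonded through its nitrogen, in the acetyl(methyl)amino member. On the left-hand side C3 is a ring carbon bonded to C2 and C9. On the right-hand side the group stands on the same atom, an inner carbon of the diene.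

The four numbers rest on the structures optimised at B3LYP-D3(BJ)/def2-SVP; what is compared throughout is the electronic reaction energy in the gas phase; a reaction energy is, for both members, the difference between the separate, relaxed molecules of the two sides, left-hand side subtracted from right-hand side; which member has the lower, that is the more negative, reaction energy is said only for differences above 1.0 kcal/mol.

At B3LYP-D3(BJ)/def2-SVP, 35.9 kcal/mol is computed as the reaction energy of the ethoxycarbonyl member, 31.1 kcal/mol as that of the acetyl(methyl)amino member: the acetyl(methyl)amino member is lower in reaction energy by 4.8 kcal/mol.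

For the reaction energy at B3LYP-D3(BJ)/def2-TZVP the calculation returns 29.7 kcal/mol for the ethoxycarbonyl member and 24.8 kcal/mol for the acetyl(methyl)amino member: a difference of 4.9 kcal/mol, and the acetyl(methyl)amino member lies lower.

The acetyl(methyl)amino member's reaction energy less the ethoxycarbonyl member's equals the energy of an exchange on paper, in which the acetyl(methyl)amino member's reaction runs forwards and the ethoxycarbonyl member's backwards.

The shifts from B3LYP-D3(BJ)/def2-SVP to B3LYP-D3(BJ)/def2-TZVP are -6.2 kcal/mol (the ethoxycarbonyl member) and -6.3 kcal/mol (the acetyl(methyl)amino member); that takes the difference from -4.8 kcal/mol to -4.9 kcal/mol: a change of 0.1 kcal/mol.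

From 264 reactions of this class 320 pairs were formed and counted: this change of level shifts a reaction energy by 6.2 kcal/mol and the difference within a pair by 0.3 kcal/mol, median sizes; in eight pairs out of ten the difference changes by at most 0.7 kcal/mol; a lower member is named at B3LYP-D3(BJ)/def2-SVP in 192 pairs; at B3LYP-D3(BJ)/def2-TZVP that member stays lower in 162, gives way in 1, and the call is too close in 29; this pair is part of that count.

In the case of one more pair from this class, estimate the difference at B3LYP-D3(BJ)/def2-TZVP by the one at B3LYP-D3(BJ)/def2-SVP; eight times out of ten the two lie within 0.7 kcal/mol; the ranking is kept in 162 of 192 ranked pairs; one reaction energy alone shifts by 6.2 kcal/mol in the median, at least double the 0.3 kcal/mol of a difference; what is measured is the change of level, not the error of either level.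

This pair: a change of 0.1 kcal/mol in the difference, within the 0.7 kcal/mol that covers eight pairs in ten; and the acetyl(methyl)amino member keeps the lower reaction energy from B3LYP-D3(BJ)/def2-SVP to B3LYP-D3(BJ)/def2-TZVP.

How often such an estimate holds was counted on some computed cases of the class; for further cases it may hold less often.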